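How close can a forecast made from the structures alone come to the barrier and the transition state of this step?

Let us start with what the forecaster could see, and what it could not. It had the drawn structures, the bonds that change, the level, the medium and the question, and it had no number of the calculation. You and it begin from the same drawing: `C/[N+:7]([CH2-:4])=[CH:9]/[C:8](C)=[O:1].CC(C)[C:10]#[CH:2]>>CC(C)[C:10]1=[CH:2][CH2:4][N:7](C)[C@@H:9]1[C:8](C)=[O:1]`. As drawn, from left to right, this step is a 1,3-dipolar cycloaddition of an azomethine ylide to an alkyne. Partner A is `[CH2-:4]/[N+:7](C)=[CH:9]\[C:8](C)=[O:1]`, which bears O1, C4, N7, C8 and C9, and partner B is `[CH:2]#[C:10]C(C)C`, which bears C2 and C10.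

Read partner A along its chain. N7 carries a methyl group and stands between the methylene end C4 and C9. C9 carries the acetyl group, with C8 as its carbonyl carbon and O1 as its oxygen. Partner B is a terminal alkyne: C2 carries a hydrogen and C10 carries the isopropyl group. Two bonds form, C9-C10 and C4-C2. The product holds a five-membered ring.

The forecaster thought that C4 would carry the largest coefficient of the filled orbital of the dipole. It expected C4-C2 to be the shorter contact at the transition state. The forecaster reasoned that the acetyl group would draw density from C9, and it expected the C9-C10 contact to stay longer. It thought that the groups on C9 and C10 would hold that contact back as well. The forecaster reasoned that the acetyl group would steady the dipole and that the alkyne would lack activation. It expected both points to show in the barrier above the complex, and it thought that the entropic cost of locking two partners together would add to that barrier. The forecaster concluded that the transition state would be central.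

Now to the optimised structure, and to the two contacts in it. The saddle point has a C9-C10 distance of 2.64 Å at the transition state, and the forecast of 2.55 Å for C9-C10 is 0.09 Å shorter than the calculated value and counts as a hit. The other forming bond shows a C4-C2 distance of 2.23 Å, and the forecast of 2.22 Å for C4-C2 is 0.01 Å shorter than the calculated value and counts as a hit. The finished ring has a C9-C10 distance of 1.53 Å at the product end of the path and a C4-C2 distance of 1.50 Å.

Next, how far have the bonds come? By bond order is meant the Wiberg bond order in the IAO basis, by charge the IAO charge, at B3LYP-D3(BJ)/def2-SVP. The two forming bonds show a bond order of 0.17 for C9-C10 at the transition state and a bond order of 0.31 for C4-C2. C9-C10 has made 18% of its change in bond order, and C4-C2 has made 30% of its change in bond order. On average the two forming bonds stand at 24% of their change in bond order. The blind forecast that the transition state would be central does not hold: the transition state is early.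

Among the bonds already present, the saddle point has a bond order of 2.57 for C10-C2 at the transition state and a bond order of 1.38 for C4-N7. The acetyl group shows a bond order of 1.18 for C9-C8 and a bond order of 1.67 for C8-O1. The saddle point itself has a single imaginary frequency of 356i cm-1, and the path runs in one stage. Of the stretching of the two forming bonds in the imaginary mode, C9-C10 makes up 24%.

The frontier orbitals of the separate partners come next. Partner A has the HOMO of partner A at -5.2 eV at B3LYP-D3(BJ)/def2-SVP and the LUMO of partner A at -1.3 eV at B3LYP-D3(BJ)/def2-SVP. Partner B has the HOMO of partner B at -7.3 eV at B3LYP-D3(BJ)/def2-SVP and the LUMO of partner B at 1.0 eV at B3LYP-D3(BJ)/def2-SVP. Across the pair the calculation finds a gap of 6.2 eV from the HOMO of partner A to the LUMO of partner B at B3LYP-D3(BJ)/def2-SVP and a gap of 6.0 eV from the HOMO of partner B to the LUMO of partner A at B3LYP-D3(BJ)/def2-SVP. As for charge between the partners, partner A has given up 0.06 e of charge at the transition state, and partner B has taken up 0.06 e of charge at the transition state.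

The energies remain. For these, here the level is ωB97M-V/def2-TZVP//B3LYP-D3(BJ)/def2-SVP in the gas phase, energies are told in free energy (low modes after Grimme, 1 atm) and a barrier is measured from the complex of the two partners, save where something else is named. The whole step comes to a -54.6 kcal/mol reaction energy at ωB97M-V/def2-TZVP//B3LYP-D3(BJ)/def2-SVP in the gas phase, in free energy (low modes after Grimme, 1 atm), between the minima at the two ends of the path. For the electronic account of the encounter, the 8.6 kcal/mol of electronic energy to distort partner A, the 9.2 kcal/mol of electronic energy to distort partner B and the electronic interaction energy of -14.8 kcal/mol between them add up to the barrier of 3.0 kcal/mol in electronic energy above the separated molecules at B3LYP-D3(BJ)/def2-SVP in the gas phase. That leaves the barrier you asked about, a 15.2 kcal/mol barrier at ωB97M-V/def2-TZVP//B3LYP-D3(BJ)/def2-SVP in the gas phase, in free energy (low modes after Grimme, 1 atm), above the complex of the two partners. The blind forecast of 21.0 kcal/mol for the barrier in free energy (low modes after Grimme, 1 atm) above the complex of the two partners at ωB97M-V/def2-TZVP//B3LYP-D3(BJ)/def2-SVP in the gas phase lies 5.8 kcal/mol over the calculated value.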